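Here is the step as drawn, and the groups on the reacting atoms are where I start: `C[N+:3](=[CH2:6])[N-:9]C(=O)C(F)(F)F.CS(=O)(=O)/[CH:7]=[CH:4]/C>>CS(=O)(=O)[C@H:7]1[CH2:6][N:3](C)[N:9](C(=O)C(F)(F)F)[C@@H:4]1C`. In the left partner, N3 carries a methyl group and a formal plus charge, and it is double-bonded to the methylene end C6. Next to N3 sits N9, with a formal minus charge and a trifluoroacetyl group on it. In the right partner the alkene is drawn trans: C7 carries the methylsulfonyl group and one hydrogen, and C4 carries a methyl group and one hydrogen.

As drawn, from left to right, this step is a 1,3-dipolar cycloaddition of an azomethine imine to an alkene.

Now the bookkeeping that any chemist does with a pencil. Two bonds form, C6-C7 and N9-C4. C6-N3 drops to a single bond, and C7-C4 drops to a single bond. The two nitrogens stay joined to each other. The product as drawn is a five-membered ring with no formal charges on it. In that ring, C6 stands between N3 and C7, and C4 stands between N9 and C7. C4 and C7 are drawn as stereocentres, and each keeps the group it brought along. The transition state in the calculation is the endo one.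

Heights and positions on the path have to come from the calculation. For reading its numbers: barriers are counted from the complex of the two partners; unless something else is named they are given in electronic energy, in the gas phase, at B3LYP-D3(BJ)/def2-SVP. The bond orders are of Wiberg's kind, in the IAO basis and the charges are IAO charges.

Look at the pairs C6 and C7, N9 and C4: 2% of the way along the stretch of the path in which the bonds change the electronic energy at B3LYP-D3(BJ)/def2-SVP in the gas phase lies 3.4 kcal/mol above the complex of the two partners; C6-C7 measures 2.76 Å (bond order 0.06), N9-C4 measures 2.58 Å (0.08).

Where does the transition state lie? 50% of the stretch of the path in which the bonds change lies before the transition state.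

How high does it stand? The calculation gives a barrier of 10.3 kcal/mol in electronic energy above the complex of the two partners at B3LYP-D3(BJ)/def2-SVP in the gas phase. Beside it stands a barrier of 14.6 kcal/mol in electronic energy above the complex of the two partners at ωB97M-V/def2-TZVP//B3LYP-D3(BJ)/def2-SVP in the gas phase.

How far have the two forming bonds got at that point? The two forming bonds have made 37% of their change in bond order at the transition state, on average: by that measure (under 40% early, over 60% late) it is early; where it lies on the way, in per cent of the stretch, is another measure. The path has a single stage.

Now the same pairs again, C6 and C7, N9 and C4: 74% of the way along the stretch of the path in which the bonds change the electronic energy at B3LYP-D3(BJ)/def2-SVP in the gas phase lies 0.7 kcal/mol above the complex of the two partners; C6-C7 measures 1.75 Å (bond order 0.80), N9-C4 measures 1.98 Å (0.61).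

The path goes on beyond the point at 74% of that stretch: the energy there is still 28.0 kcal/mol above the minimum at the product end of the path. The step as a whole has a reaction energy of -27.3 kcal/mol in electronic energy between the minima at the two ends of the path at B3LYP-D3(BJ)/def2-SVP in the gas phase.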